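In `COC(=O)C[N+:4](=[CH2:9])[O-:7].CCC[CH:8]=[CH2:6]>>CCC[C@@H:8]1[CH2:9][N:4](CC(=O)OC)[O:7][CH2:6]1`, two bonds form, C9-C8 and O7-C6. As drawn, from left to right, this step is a 1,3-dipolar cycloaddition of a nitrone to an alkene. On the left, N4 carries a formal positive charge and O7 a formal negative charge; N4 is also bonded to C9, a methylene end, and to a methylene group that bears the ester group. That side chain stays on N4 in the product. In the alkene, C8 carries the propyl group and C6 is the terminal methylene carbon. C9-N4 drops to a single bond, and C8-C6 drops to a single bond. The new ring, as drawn, holds five atoms: C8, C9, N4, O7 and C6. The saddle point and the minima on both sides were optimised at B3LYP-D3(BJ)/def2-SVP in the gas phase. At the saddle point the reacting atoms form a ring of five atoms, and its shape is endo, with the propyl group as reference. Each of the other levels is a single point on those geometries. How high is the barrier at each level? What reaction energy does each level give? How far does each barrier lie from the one at the level of the optimisation?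

Unless something else is named, an energy here is an electronic energy at B3LYP-D3(BJ)/def2-SVP in the gas phase and a barrier is counted from the separated molecules. The optimisation level gives a 7.9 kcal/mol barrier above the separated molecules, in electronic energy at B3LYP-D3(BJ)/def2-SVP in the gas phase. Another basis set comes next, with a 12.6 kcal/mol barrier above the separated molecules, in electronic energy at B3LYP-D3(BJ)/def2-TZVP//B3LYP-D3(BJ)/def2-SVP in the gas phase. A different functional on the basis set of the optimisation brings a 10.3 kcal/mol barrier above the separated molecules, in electronic energy at ωB97X-D/def2-SVP//B3LYP-D3(BJ)/def2-SVP in the gas phase. A different functional and a different basis set at once bring a 9.5 kcal/mol barrier above the separated molecules, in electronic energy at M06-2X/6-31G(d)//B3LYP-D3(BJ)/def2-SVP in the gas phase.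

Now the reaction energies, in the same order. For the two molecules on the left and the ring on the right, the optimisation level gives a -32.5 kcal/mol reaction energy between the separate, relaxed molecules of the two sides, in electronic energy at B3LYP-D3(BJ)/def2-SVP in the gas phase. The first single point has a -25.7 kcal/mol reaction energy between the separate, relaxed molecules of the two sides, in electronic energy at B3LYP-D3(BJ)/def2-TZVP//B3LYP-D3(BJ)/def2-SVP in the gas phase. The second has a -39.2 kcal/mol reaction energy between the separate, relaxed molecules of the two sides, in electronic energy at ωB97X-D/def2-SVP//B3LYP-D3(BJ)/def2-SVP in the gas phase. The third has a -42.9 kcal/mol reaction energy between the separate, relaxed molecules of the two sides, in electronic energy at M06-2X/6-31G(d)//B3LYP-D3(BJ)/def2-SVP in the gas phase.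

What separates each single-point barrier from the barrier of the optimisation level? Set against B3LYP-D3(BJ)/def2-SVP, B3LYP-D3(BJ)/def2-TZVP//B3LYP-D3(BJ)/def2-SVP raises the barrier, counted from the separated molecules, by 4.7 kcal/mol; both barriers are in electronic energy in the gas phase. For the second single point, set against B3LYP-D3(BJ)/def2-SVP, ωB97X-D/def2-SVP//B3LYP-D3(BJ)/def2-SVP raises the barrier, counted from the separated molecules, by 2.4 kcal/mol; both barriers are in electronic energy in the gas phase. For the third, set against B3LYP-D3(BJ)/def2-SVP, M06-2X/6-31G(d)//B3LYP-D3(BJ)/def2-SVP raises the barrier, counted from the separated molecules, by 1.6 kcal/mol; both barriers are in electronic energy in the gas phase.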